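`c1c(cc([c:9]([N:6]2[CH2:5][CH2:1][CH:8]([CH:3]3CCN(CC3)Cc3ccc(Cl)cc3)[CH2:4][CH2:2]2)[n:7]1)Cl)C(NCc1cc(c(cc1)Cl)Cl)=O`

A: The part that moves is the six-membered ring C5-C1-C8-C4-C2-N6, drawn here: `c1c(cc([c:9]([N:6]2[CH2:5][CH2:1][CH:8]([CH:3]3CCN(CC3)Cc3ccc(Cl)cc3)[CH2:4][CH2:2]2)[n:7]1)Cl)C(NCc1cc(c(cc1)Cl)Cl)=O`

B: What does that ring do?

A: No bond forms or breaks: this is a piperidine ring leaving its chair.

B: N6 and C8 stand opposite each other in the ring. N6 is bonded to C9 of a pyridine ring, N7 stands next to C9, and a chlorine sits on the other carbon beside C9. The amide on the far side of the pyridine ring ends in a dichlorobenzyl group. C8 carries a second piperidine ring through C3, and the nitrogen of that ring holds a chlorobenzyl group. Where does the second piperidine ring sit?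

A: C3 on C8 is equatorial in the starting chair.

B: What are the end points?

A: From the chair the ring passes to a twist-boat.

B: Where do the numbers come from?

A: OrbMol v2 (a neural network potential) supplied both energies and geometries. Tell the forecast first.

B: The forecaster began from a cyclohexane-like chair distorting through a half-chair-like crest into a twist-boat, with eclipsing along the carbon-carbon bonds only partly relieved by twisting. N6, flattened by conjugation into the electron-poor pyridine ring, seemed to remove some torsional strain and to sit already partway toward the crest. The chlorine beside C9 was judged to push against C2 and C5 and twist the aryl group, yet any relief in the twist-boat needed the aryl group to rotate as well, which promised only a little gain. The forecaster placed C3 pseudo-equatorial in the twist-boat, with changed gauche contacts to C1 and C4 taking back part of the benefit from the nitrogen. The amide and benzyl groups were treated as spectators. The forecast settled on a barrier a little under the cyclohexane value and a twist-boat well above the chair.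

A: What stands behind those geometries?

B: The potential stands in for ωB97M-V with def2-TZVPD.

A: Give me the energies.

B: Counting starts at the first minimum, with gas-phase electronic energy. The ring crosses a barrier of 10.0 kcal/mol. The path was followed from one starting conformer.

A: How did the forecast do on the crest?

B: The guess for the barrier, 9.8 kcal/mol, turned out 0.2 kcal/mol too low.

A: And on the end point?

B: The second minimum sits 2.6 kcal/mol above the first. On the end minus the start the forecaster said 5.0 kcal/mol, which is 2.4 kcal/mol too high. That leaves a return barrier of 7.4 kcal/mol.

A: What does the ring look like at the crest?

B: The ring's puckering amplitude reads 0.57 Å at the saddle point, against 0.55 Å in the chair and 0.76 Å in the twist-boat.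

A: And the bond to the pyridine ring?

B: The twist about C9-N6 (zero when flat) measures about 10° at the saddle.

A: Where does the path stop?

B: This is the first leg of a ring inversion; the way on to the other chair was not computed.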